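In the reactant `[H]/N=[C:7]([C:9](C)=N)/[C:1](O)=[CH:3]/O` the carbon C7 carries an imine nitrogen and is joined to two carbon neighbours, C9 and C1. C9 bears a methyl group and an imine nitrogen of its own. C1 bears a hydroxyl group and is drawn with a double bond to C3, which carries a hydrogen and a second hydroxyl group.

What has to happen to reach the product `[H]/N=[C:9](/C)[CH:3](O)[C:1](O)=[C:7]=N`? C9-C3 forms and C7-C9 breaks, so the carbon with the methyl and imine groups moves from one end of the chain C7, C1, C3 to the other. C1-C3 drops to a single bond, and C1-C7 rises to a double bond. C7 ends up doubly bonded to C1 and to its nitrogen. At the transition state the reacting atoms C7, C1, C3 and C9 form a ring of four atoms.

What would one expect from the structures alone? The forecaster pictured a single continuous motion with no intermediate. The forecaster reasoned that a carbon group crossing three carbons is intrinsically costly, since the migrating atom has no lone pair to relay the shift. It reasoned that the product should lie above the reactant, because a conjugated array is traded for a saturated carbon and a cumulated unit. The transition state was therefore expected to come late, and the old bond from C7 was expected to give way before the new bond to C3 grows in.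

To follow the path, two conventions are needed. For the energies, barriers are counted from the minimum at the reactant end of the path; unless something else is named they are given in electronic energy, in the gas phase, at B3LYP-D3(BJ)/def2-SVP. For the bonding, the charges are IAO charges and the bond orders are of Wiberg's kind, in the IAO basis.

Where do C9 and its two partners stand on the way up? In the calculation, 24% into the stretch of the path in which the bonds change, the electronic energy at B3LYP-D3(BJ)/def2-SVP in the gas phase stands at 58.3 kcal/mol above the minimum at the reactant end of the path; C9-C3 is 2.15 Å long (bond order 0.16), C7-C9 is 1.68 Å long (0.82).

The next place to look is the region of the summit, where C9 sits between C7 and C3. There, 49% into that stretch the energy stands at 72.8 kcal/mol; C9-C3 is 1.97 Å long (bond order 0.49), C7-C9 is 1.90 Å long (0.48).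

How many stages does the path have? The blind forecast that the path would run in one stage holds: the path runs in one stage.

Which of the two bonds to C9 changes ahead of the other? As to the sequence, the forecast that C7-C9 would change before C9-C3 along the path stays open: the calculation does not settle it.

Where does the transition state lie along the change? On that question of position, the forecast that the transition state would be late does not hold: judged by how far the bond changes have come, the transition state is central.

How high is the climb? The path's own summit corresponds to a barrier of 72.9 kcal/mol in electronic energy above the minimum at the reactant end of the path at B3LYP-D3(BJ)/def2-SVP in the gas phase. A single-point energy on the same geometries yields a barrier of 77.5 kcal/mol in electronic energy above the minimum at the reactant end of the path at ωB97M-V/def2-TZVP//B3LYP-D3(BJ)/def2-SVP in the gas phase. Concerning the height, the blind forecast of 40.0 kcal/mol for the barrier in electronic energy above the minimum at the reactant end of the path at B3LYP-D3(BJ)/def2-SVP in the gas phase was 32.9 kcal/mol too low.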